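Bromo member: `CC(C)[C:4]#[N+:2][O-:1].C/[CH:6]=[CH:5]/Br>>CC(C)[C:4]1=[N:2][O:1][C@@H:6](C)[C@@H:5]1Br`

Methyl member: `CC(C)[C:4]#[N+:2][O-:1].C/[CH:5]=[CH:6]/C>>CC(C)[C:4]1=[N:2][O:1][C@H:6](C)[C@H:5]1C`

Each of the two reactions drawn here, read from left to right, is a 1,3-dipolar cycloaddition of a nitrile oxide to an alkene.

Same in both: the dipole, isopropyl nitrile oxide, a C4-N2-O1 chain with an isopropyl group on C4, a positive formal charge on N2 and a negative formal charge on O1. Also the same: an alkene drawn trans, with a C5-C6 double bond, and a methyl group and one hydrogen on C6. Two bonds form in each reaction: C4-C5 and O1-C6. No bond is drawn as breaking. C5-C6 drops to a single bond. C4-N2 is a triple bond in the dipole and is drawn as a double bond in the product. Now the one change, the group on C5: bromine in the bromo member, which makes its alkene a propene with the halogen on an alkene carbon, and methyl in the methyl member, which makes its alkene a butene with a methyl group on each alkene carbon. C5 gains a bond, so the changed group sits directly on a reacting atom. Each product is a five-membered ring of C4, N2, O1, C6 and C5, with isopropyl on C4, methyl on C6 and the changed group on C5. C5 and C6 are stereocentres in both products.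

All barriers here come from one level, B3LYP-D3(BJ)/def2-SVP, in the gas phase; both members' barriers are counted from the separated molecules; both kinds of energy rest on the geometries computed at B3LYP-D3(BJ)/def2-SVP, and the harmonic frequencies are computed there too; at 1.0 kcal/mol or less a gap counts as too close to call; the free energies are for 298.15 K, each molecule taken as an ideal gas at 1 atm; two freely moving molecules have become one body at the saddle point, which trades translation and rotation for vibration, and the free energy counts this trade where the electronic energy does not.

The bromo member comes to a barrier of 8.7 kcal/mol in electronic energy, the methyl member to one of 10.0 kcal/mol: the two lie 1.3 kcal/mol apart, and the bromo member has the lower barrier.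

In free energy one finds a barrier of 21.9 kcal/mol for the bromo member and of 22.8 kcal/mol for the methyl member: 0.9 kcal/mol apart, and so too close to call.

Between electronic energy and free energy the two barriers move by +13.2 kcal/mol (the bromo member) and +12.8 kcal/mol (the methyl member): the gap (the methyl member's barrier less the bromo member's) goes from +1.3 kcal/mol to +0.9 kcal/mol and so moves by 0.4 kcal/mol.

Among 781 counted pairs that 884 reactions of the class form, the sizes of the moves have these medians: 13.0 kcal/mol for a barrier, 0.4 kcal/mol for a gap; for eight of ten gaps the move is 0.8 kcal/mol or less; counted over the 445 pairs whose gap is called in electronic energy: the same order in free energy in 367, the other order in none, too close to call in 78; this pair is among those counted.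

With a further pair of the class in view, take the gap in electronic energy as the estimate of the gap in free energy, usually to within 0.8 kcal/mol; the barriers themselves move at least twice as far: 13.0 kcal/mol in the median against 0.4 kcal/mol; these numbers are on the change of the kind of energy alone, not on how true the harmonic treatment is.

For this pair the gap's move is 0.4 kcal/mol: within the 0.8 kcal/mol that covers eight cases of ten; the order of the two is called in electronic energy and too close to call in free energy.

How often such an estimate holds was counted on some computed cases of the class; for further cases it may hold less often.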